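Which bonds have to be made and broken in `Br[c:4]1[cH:9][cH:2]o[cH:8]1.c1ccc([C:5](c2ccccc2)=[S:1])cc1>>Br[C:4]1=[CH:9][C@H:2]2O[C@@H:8]1[S:1][C:5]2(c1ccccc1)c1ccccc1`, and what stands at the reacting atoms?

C2-C5 and C8-S1 have to be made; C5-S1, C2-C9 and C4-C8 each drop to a single bond, and C9-C4 rises to a double bond. As drawn, from left to right, this step is a hetero-Diels-Alder reaction of a diene with a thiocarbonyl compound.

On the left stands a bromofuran, a five-membered ring of four carbons and one oxygen. Bromine is bonded to C4, and C2, C8 and C9 each carry one hydrogen. C2 and C8 are the two ring carbons bonded to the oxygen, and they are the reacting atoms of this molecule. Its partner is thiobenzophenone, in which C5 bears two phenyl groups and a double bond to the sulfur atom S1.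

On the right stands a single bridged bicyclic molecule with seven skeleton atoms. A new six-membered ring runs through C2, C5, S1, C8, C4 and C9, and the oxygen bridges C2 and C8. Both of these carbons are drawn with a defined configuration. C2 is now bonded to the oxygen, a hydrogen, C9 and C5, while C8 is bonded to the oxygen, a hydrogen, C4 and S1. C5 carries S1, C2 and both phenyl groups. The sulfur is attached to C8, the ring carbon next to the bromine-bearing C4, and C5 is attached to C2, the ring carbon two bonds away from C4. In the new double bond, C4 bears the bromine and C9 bears a hydrogen.

By reaction energy is meant the difference between the separate, relaxed molecules of the two sides; the energies are electronic, in the gas phase; both levels are run on one set of geometries, from B3LYP-D3(BJ)/def2-SVP. The reaction energy of this step is -5.4 kcal/mol at M06-2X/def2-TZVP, -10.0 kcal/mol at ωB97M-V/def2-TZVP, a shift of -4.6 kcal/mol. In this class, with 160 steps counted, the same change of level shifts the reaction energy by -2.8 kcal/mol in the median, by -4.3 kcal/mol to -1.4 kcal/mol in eight of ten; among those counted, this step lies under that span. For a further step of this class, take 2.8 kcal/mol off its reaction energy at M06-2X/def2-TZVP to estimate the one at ωB97M-V/def2-TZVP; 1.5 kcal/mol is the margin, that span's farthest reach from its median; that margin is on the change of level alone; the margin, 1.5 kcal/mol, is more than half of the median's 2.8 kcal/mol: the rule tells which way the reaction energy shifts rather than by how much. For this step the rule yields -5.4 kcal/mol less 2.8 kcal/mol, that is -8.2 kcal/mol, against -10.0 kcal/mol at ωB97M-V/def2-TZVP; the two values lie 1.8 kcal/mol apart, outside the margin; if the 2.8 kcal/mol is left out, the gap comes to 4.6 kcal/mol.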